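In `CO[B:6](OC)[CH2:2]/[CH:9]=[CH:5]/C(F)(F)F>>CO[B:6](OC)[C@H:5](C(F)(F)F)[CH:9]=[CH2:2]` the bond B6-C5 forms and the bond B6-C2 breaks. As drawn, from left to right, this step is a 1,3-borotropic shift of an allylboron compound. On the left stands `CO[B:6]([CH2:2]/[CH:9]=[CH:5]/C(F)(F)F)OC`, an open chain of three carbons, C2, C9 and C5, with the boron atom B6 at the C2 end. B6 carries two methoxy groups, each bound through oxygen, and has C2 as its third partner. C2 is a methylene carbon joined to C9. C9 bears one hydrogen and is double-bonded to C5, and C5 bears one hydrogen and the trifluoromethyl group. Across that double bond, C2 and the trifluoromethyl group are drawn trans. On the right stands `[CH2:2]=[CH:9][C@H:5]([B:6](OC)OC)C(F)(F)F`. Here B6 is bonded to C5 and to the two methoxy oxygens. C5 carries four different substituents, namely B6, the trifluoromethyl group, C9 and hydrogen, and it is drawn as a stereocentre with one defined configuration. The bond C2-C9 rises to a double bond, and C2 becomes a methylene end with two hydrogens and no boron. The bond C9-C5 drops to a single bond. The energies are electronic, in the gas phase; one set of geometries, optimised at B3LYP-D3(BJ)/def2-SVP, serves both levels; each reaction energy is taken between the reactant and the product, each at its lowest located minimum. At B3LYP/def2-SVP this step's reaction energy is 1.2 kcal/mol; at B3LYP-D3(BJ)/def2-SVP it is 0.5 kcal/mol: the reaction energy shifts by -0.7 kcal/mol. For this class (211 counted steps), the shift has its median at -1.9 kcal/mol; -2.9 kcal/mol to -0.8 kcal/mol holds eight of ten; among those counted, this step lies over that span. On a further step of the class, the estimate of the reaction energy at B3LYP-D3(BJ)/def2-SVP is the value at B3LYP/def2-SVP less 1.9 kcal/mol, usually to within 1.1 kcal/mol, as far as that span reaches from the median; such a margin covers the move from one level to the other and says nothing of the error left at the second. On this step: 1.2 kcal/mol less 1.9 kcal/mol gives -0.7 kcal/mol, against 0.5 kcal/mol at B3LYP-D3(BJ)/def2-SVP, 1.2 kcal/mol away, outside the margin.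

How often such an estimate holds was counted on some computed cases of the class; for further cases it may hold less often.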